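`c1coc([C:5](COC/[CH:9]=[CH:1]/[CH:6]=[CH2:4])=[CH2:8])c1`

A furan ring sits directly on C5, bonded through the ring carbon next to its oxygen, and C5 is the inner carbon of a terminal alkene whose outer end, C8, is a methylene group. C5 also carries a methylene group that leads through an ether oxygen and a second methylene group to C9. C9 is one end of a conjugated diene that runs C9, C1, C6, C4, and C4 is again a terminal methylene group. The reaction as drawn is `c1coc([C:5](COC/[CH:9]=[CH:1]/[CH:6]=[CH2:4])=[CH2:8])c1>>c1coc([C@@:5]23COC[C@@H:9]2[CH:1]=[CH:6][CH2:4][CH2:8]3)c1`. Diene and alkene thus stand in one molecule, linked by a chain of three atoms between C5 and C9, and the step is an intramolecular Diels-Alder cycloaddition. Reading the labels across the arrow, the two methylene ends C4 and C8 become bonded, and C9 becomes bonded to C5, the carbon that bears the furan ring and the chain. Two bonds form, C4-C8 and C9-C5, and no bond breaks. C4-C6, C1-C9 and C8-C5 each drop to a single bond, and C6-C1 rises to a double bond, so the one alkene of the new ring lies between C1 and C6. The product has a six-membered carbocycle made of C5, C8, C4, C6, C1 and C9. This ring is fused along C9-C5 to a five-membered ring that contains the ether oxygen. C5 is now a quaternary carbon, bonded to the furan ring, the chain, C8 and C9, while C9 keeps one hydrogen. The furan ring and the ether chain are drawn unchanged on both sides of the arrow. How high is the barrier on the way to this fused product? Each number in a solvent rests on single points at the gas-phase geometries, in electronic energy at B3LYP-D3(BJ)/def2-SVP, and is set against the gas phase; the barrier is counted from the minimum at the reactant end of the path; up to 0.5 kcal/mol counts as about the same. For this cycloaddition the calculation gives a barrier of 16.7 kcal/mol in the gas phase. Acetonitrile raises the barrier by 0.5 kcal/mol in the conductor-like model and raises it by 0.1 kcal/mol in SMD: both count as about the same as in the gas phase. Toluene raises the barrier by 0.3 kcal/mol in the conductor-like model and lowers it by 0.2 kcal/mol in SMD: both count as about the same as in the gas phase. Acetonitrile and toluene leave the barrier about where the other does, 0.2 kcal/mol apart, both in the conductor-like model. Charges are IAO charges. The labelled atoms are the diene carbons C9, C1, C6 and C4 and the alkene carbons C5 and C8; at them C4-C8 and C9-C5 form, C4-C6, C1-C9 and C8-C5 drop to single bonds, and C6-C1 rises to a double bond. Signs aside, the labelled atoms bear about as much charge at the transition state as at the reactant end of the path. In every 100 steps computed alike whose labelled atoms bear about as much charge, signs aside, at the transition state, acetonitrile in the conductor-like model lowers the barrier in 46, raises it in 18 and leaves it about the same in 36: this step belongs to the 36 with about the same barrier; in SMD acetonitrile leaves this step's barrier about the same.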